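Which groups sit at the reacting atoms of this step? The reaction as drawn is `COC[C:7]1=[CH:6][C@@:5]2(C)[N:10]=[N:2][C@@H:9]1[N:4]=[N:11]2>>COC[c:7]1[cH:9][n:2][n:10][c:5](C)[cH:6]1.[N:4]#[N:11]`.

As drawn, from left to right, this step is a retro-Diels-Alder loss of dinitrogen from the bicyclic adduct of an azine and an alkyne.

C5 and C9 are the bridgeheads of the adduct. C5 carries a methyl group and C9 a hydrogen. Next to C9 stands C7, which carries a methoxymethyl group. Next to C5 stands C6, which carries a hydrogen, and C6 and C7 share a carbon-carbon double bond.

What joins the two bridgeheads? Three bridges of two atoms each: C6 and C7, N10 and N2, N11 and N4. Two of these bridges are nitrogen-nitrogen double bonds. N10 and N11 stand on C5; N2 and N4 stand on C9.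

Which bonds break? C5-N11 and N4-C9 break, and the N11-N4 bridge leaves as dinitrogen, `N#N`, with a triple bond between its two atoms.

What is new in `COC[c:7]1[cH:9][n:2][n:10][c:5](C)[cH:6]1`? The six-membered ring of four carbons and two adjacent nitrogens now stands alone. C5-N10, C9-N2, C5-C6 and C9-C7 gain double-bond character, and N2-N10 and C6-C7 lose double-bond character. C5 now bears its methyl group beside ring bonds to N10 and C6, and C9 its hydrogen beside ring bonds to N2 and C7.

Counted from the reactant at its lowest located minimum: electronic energies, gas phase, geometries from B3LYP-D3(BJ)/def2-SVP throughout. This step's barrier reads 1.1 kcal/mol at B3LYP-D3(BJ)/def2-SVP and 2.1 kcal/mol at ωB97M-V/def2-TZVP, a move by +1.0 kcal/mol. Of its class 54 steps are computed alike: for them that move has a median of +0.9 kcal/mol, and eight of ten lie between +0.7 kcal/mol and +1.1 kcal/mol: this step lies inside that span. The barrier at ωB97M-V/def2-TZVP of a next step computed alike is estimated by its barrier at B3LYP-D3(BJ)/def2-SVP with the class's median added, give or take 0.2 kcal/mol: of the steps counted, eight of ten or more bear that out. 1.0 kcal/mol is this step's miss with nothing added, 0.1 kcal/mol its miss with the median added (1.1 kcal/mol gives 2.0 kcal/mol, against 2.1 kcal/mol at ωB97M-V/def2-TZVP); the second is within the allowance. This step is itself among the 54 steps counted.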